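What could the forecaster see, and what not? It saw no number of the calculation. It saw the drawn step and the bonds that change: `c12c(c(c[c:2]([Cl:9])c1)OC)oc(n2)N1CCN(C)CC1.[c:7]1([O-:5])ccc(cc1)F>>N1(c2oc3c(c[c:2]([O:5][c:7]4ccc(F)cc4)cc3OC)n2)CCN(CC1)C.[Cl-:9]`. As drawn, the step is an attack by an anion on a halogen-bearing aromatic carbon. In the reactant C2 carries Cl9. In the product C2 carries O5, and O5 has C7 as its other neighbour. C2-O5 forms and C2-Cl9 breaks.

What has to be known to judge a barrier from such a drawing? Two things, at the least: how willing the ring is to be attacked, and how strong the attacker is. The forecaster reasoned that the ring would be poorly activated for this attack. It thought that no strong acceptor stood ortho or para to C2, and that the ring oxygen para to C2 would donate electron density. It reasoned that the attack would cost the ring its aromatic character. The forecaster judged the phenoxide a fairly weak nucleophile, and it thought the para fluorine would weaken it slightly further. It assumed that the anion would begin stabilised beside the substrate. From these points the forecaster inferred a figure for the barrier.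

What has to be known to judge the lengths? The forecaster thought a stable anionic addition intermediate unlikely. It pictured one transition state with O5 and Cl9 both partly bonded to C2. It reasoned that this transition state should be fairly central. The forecaster expected the carbon-oxygen bond to be substantially formed there. It expected the carbon-chlorine bond to be noticeably lengthened beyond its normal length.

A sceptic asks next where the numbers come from. Both energies and geometries stem from a neural network potential, OrbMol v2. The measure is gas-phase free energy (298 K, 1 atm, low modes after Grimme), from the two partners' complex. Charges and Wiberg bond orders stem from GFN2-xTB.

How high is the step? The computation gives a barrier that comes to 30.9 kcal/mol. The blind guess of 31.0 kcal/mol for the barrier turned out 0.1 kcal/mol too high. The barrier starts from one arrangement and conformer of the partners, and a lower one may exist.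

Has charge moved between the two partners at all? The 4-fluorophenoxide has given up electron density at the transition state, and the substrate has taken up electron density at the transition state.

How much bonding is there at the saddle point? The optimised structure shows a C2-O5 bond order of 0.68 at the saddle point, a C2-Cl9 bond order of 0.74 and a C7-O5 bond order of 1.11.

Those are orders, and the distances remain to be asked for. How long is the bond that forms? The computed structures have C2-O5 at 1.39 Å at the end of the path and C2-O5 measuring 1.61 Å at the saddle. The forecast of 1.85 Å for C2-O5 proved 0.24 Å too long.

And the bond that breaks? Here the two structures to compare are the reactant and the saddle point, with C2-Cl9 at 1.75 Å at the start of the path and C2-Cl9 measuring 1.91 Å in the transition state. The guess of 2.15 Å for C2-Cl9 lay 0.24 Å too long. The potential approximates ωB97M-V with def2-TZVPD. The energy of the saddle point was lowered by three tenths of a kcal/mol, to agree with DFT on like steps.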